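Question: for the addition of `[NH:9]=[C:8]=O` to `N=[C:3]=[N:7][NH:5]N` giving `[H]/N=C(/N=N/N)C(N)=O`, where on the path does the transition state lie, how high is it, and in what sequence do the bonds change?

The answer begins with the structures as drawn. C8 is the middle carbon of the first partner, held between an oxygen and N9, and N9 bears one hydrogen. C3 is the middle carbon of the second partner, held between an imine nitrogen and N7. N7 is joined to N5, and N5 carries H5 and an amino group. In the product C8-C3 is a new bond, N9-H5 forms and N5-H5 breaks. C8-N9 drops to a single bond, N7-N5 rises to a double bond, and C3-N7 drops to a single bond. The reacting atoms C8, N9, H5, N5, N7 and C3 close a ring of six atoms at the transition state.

The forecaster reasoned that the middle carbon of the second partner would be a weak nucleophile, so that the carbon-carbon bond should be the harder part of the event. It expected help from the amide and the azo linkage that appear, and from a mobile hydrogen on the hydrazine-type nitrogen, and on that reasoning it guessed its barrier. The forecaster pictured carbon-carbon bonding building negative charge on the isocyanate nitrogen, which would then take the hydrogen. Within the hydrogen transfer, the old bond to hydrogen should stretch before the new one counts for anything. The forecaster concluded that the path would run in two recognisable stages through a single transition state. The forecaster judged that the transition state would be central.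

Two conventions come before the numbers. For the energies, what follows is electronic energy at B3LYP-D3(BJ)/def2-SVP in the gas phase wherever nothing else is named, with each barrier counted from the complex of the two partners. For the bonds, bond orders are Wiberg bond orders in the IAO basis.

Where do the two carbons and the hydrogen stand near the reactant end of the stretch? By the calculation, at 3% of the stretch of the path in which the bonds change the electronic energy at B3LYP-D3(BJ)/def2-SVP in the gas phase is 11.0 kcal/mol above the complex of the two partners, with C8-C3 at 2.54 Å (bond order 0.04), N9-H5 at 1.78 Å (0.09), N5-H5 at 1.03 Å (0.81).

The next place to look at is the top of the climb, with the same three bonds in view. There, by the calculation, at 51% of that stretch the energy is 26.1 kcal/mol, with C8-C3 at 2.03 Å (bond order 0.34), N9-H5 at 1.59 Å (0.20), N5-H5 at 1.09 Å (0.69).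

How high is the top? The calculation gives a barrier of 26.1 kcal/mol in electronic energy above the complex of the two partners at B3LYP-D3(BJ)/def2-SVP in the gas phase. A second calculation on the same geometry gives a barrier of 36.1 kcal/mol in electronic energy above the complex of the two partners at ωB97M-V/def2-TZVP//B3LYP-D3(BJ)/def2-SVP in the gas phase. On the height, the blind forecast of 22.0 kcal/mol for the barrier in electronic energy above the complex of the two partners at B3LYP-D3(BJ)/def2-SVP in the gas phase came out 4.1 kcal/mol too low.

Where does the top lie among the bond changes? By the calculation, the transition state comes at 53% of the stretch of the path in which the bonds change. On its character, the blind forecast that the transition state would be central does not hold: judged by how far the bond changes have come, the transition state is early.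

How far has each bond come there? By the calculation, at the transition state, C8-C3 is further along than N9-H5, and N5-H5 and N9-H5 are about equally far along at the transition state.

On the sequence of the two bonds to hydrogen, the blind forecast that N5-H5 would change before N9-H5 along the path does not hold: along the path N5-H5 and N9-H5 change together.

On the shape of the path, the forecast that the path would run in two stages does not hold: the path runs in one stage.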